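Start with the drawing: `C[C:4](=[O:9])[C:1](c1ncco1)=[C:3]=[O:8].C[C:5](C(F)(F)F)=[O:6]>>C[C:4]1=[C:1](c2ncco2)[C:3](=[O:8])[O:6][C@@:5](C)(C(F)(F)F)[O:9]1`. The left-hand partner is a ketene, `C[C:4](=[O:9])[C:1](=[C:3]=[O:8])c1ncco1`, and its central carbon C1 has three things on it. C1 carries an oxazole ring, joined through the ring carbon that stands between nitrogen and oxygen. C1 also carries an acetyl group, whose carbonyl carbon is C4 and whose oxygen is O9. Its third neighbour is C3, the ketene carbon, which has O8 as its other neighbour. The right-hand partner is a ketone, `C[C:5](=[O:6])C(F)(F)F`. Its carbonyl carbon C5 bears a methyl group and a trifluoromethyl group, and its oxygen is O6.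

Now set the two sides of the arrow against each other. Every atom of both partners reappears in the product, and no hydrogen changes place. Two new bonds form, O9-C5 and C3-O6, and these link the partners at two points, so a ring closes. In the same step C4-C1 rises to a double bond. O9-C4 drops to a single bond, C1-C3 drops to a single bond, and C5-O6 drops to a single bond. As drawn, O8 stays a carbonyl oxygen on C3. The product, `C[C:4]1=[C:1](c2ncco2)[C:3](=[O:8])[O:6][C@@:5](C)(C(F)(F)F)[O:9]1`, is a six-membered ring with two ring oxygens, one carbon-carbon double bond and a carbonyl group. The oxazole ring stays on C1, and the acetyl methyl group stays on C4. C5 now carries four different groups: methyl, trifluoromethyl, O6 and O9.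

How high is the saddle point on the way to this ring?

Each number in a solvent rests on single points at the gas-phase geometries, in electronic energy at B3LYP-D3(BJ)/def2-SVP, and is set against the gas phase; the barrier is counted from the complex of the two partners; up to 0.5 kcal/mol counts as about the same. For the closing of this ring, the calculation finds a barrier of 10.7 kcal/mol in the gas phase. With the conductor-like model, acetonitrile raises the barrier by 0.3 kcal/mol; toluene raises it by 0.2 kcal/mol: both count as about the same as in the gas phase. With SMD, acetonitrile leaves the barrier unchanged to the tenth of a kcal/mol; toluene raises it by 0.1 kcal/mol: both count as about the same as in the gas phase. The product ring runs from C4 through C1, C3, O6, C5 and O9 and back to C4. For each solvent the two continuum models, the conductor-like one and SMD, give barriers within 0.5 kcal/mol of each other. By charge is meant the IAO charge. The labelled atoms are C1 and C3 of the ketene unit, O8 on C3, C4 and O9 of the acetyl group, and C5 and O6 of the ketone; at them O9-C5 and C3-O6 form, C4-C1 rises to a double bond, and O9-C4, C1-C3 and C5-O6 each drop to a single bond. At the transition state the labelled atoms bear about as much charge, signs aside, as at the reactant end of the path. Take 100 steps computed alike whose labelled atoms bear about as much charge, signs aside, at the transition state: acetonitrile in the conductor-like model lowers the barrier in 47 of them, leaves it about the same in 35 and raises it in 18; this step is among the 35 with about the same barrier; in SMD acetonitrile leaves this step's barrier about the same.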